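In `C[C@@H]1C[C@@H]1[C@H:9]([OH:7])[CH3:8]>>[CH4:8].C[C@@H]1C[C@@H]1[CH:9]=[O:7]`, C8-H7 forms, while O7-H7 and C8-C9 break. A carbon-hydrogen bond forms, a carbon-carbon bond breaks, a hydrogen-oxygen bond breaks and a carbon-oxygen single bond becomes a double bond: this step and the other members of its class, steps that start from one molecule, taken from two public data sets and computed anew, share this pattern of bonds. The class takes in which changing bonds share an atom and leaves out all else in a structure; in size the members go up to 10 non-hydrogen atoms.

What is the starting molecule? It is a neutral secondary alcohol on a cyclopropane ring. One ring carbon bears a methyl group, the adjacent ring carbon bears the side chain, and the third ring carbon is a methylene.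

What sits at the reacting atoms? C9 bears O7, C8, one hydrogen and the ring carbon of the side chain. O7 is a hydroxyl oxygen, with C9 and H7 as its two neighbours. C8 is a methyl carbon with three hydrogens of its own, and its one bond to another heavy atom is C8-C9.

Which atoms make up the ring at the saddle point? There C8, H7, O7 and C9 form a ring of four atoms.

What comes out? Two molecules. C8, now bearing the former H7 as a fourth hydrogen, is methane. The other is an aldehyde: C9-O7 rises to a double bond, O7 bears no hydrogen, and C9 bears its one hydrogen and the ring carbon. C9, a stereocentre as drawn in the alcohol, is no stereocentre in the aldehyde.

In this class one molecule passes through the saddle point; its barriers here are measured from the minimum at the reactant end of the path, at B3LYP-D3(BJ)/def2-SVP, on that level's own geometries and harmonic frequencies, the gas ideal at 1 atm, 298.15 K. The Gibbs free energy of activation is the electronic barrier plus the changes in zero-point energy and thermal enthalpy, plus the entropy term, which is minus the temperature times the change in entropy. The electronic barrier of this step, 86.2 kcal/mol, becomes 79.9 kcal/mol in free energy: the correction amounts to -6.3 kcal/mol. Taken alone the entropy term amounts to -0.8 kcal/mol; with one molecule, translation is kept and rotation nearly so, and what changes is vibration. 191 of this class's steps give a median correction of -5.2 kcal/mol; their middle four fifths span -6.4 kcal/mol to -3.9 kcal/mol; the step told here lies inside that range. The rule to carry over: electronic barrier less 5.2 kcal/mol gives the barrier in free energy, within 1.3 kcal/mol for at least four in five counted steps. Applied here the rule yields 81.0 kcal/mol, the calculation 79.9 kcal/mol; that leaves 1.1 kcal/mol, which is inside the margin.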